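Take the six-membered ring of `CC(C)[C:2]1=[CH:1][CH2:8][C:9](=O)[O:3][C@H:4]1C` and read off what sits on it. C4 carries a methyl group and one hydrogen, and it is bonded to the ring oxygen O3 on one side and to C2 on the other. C2 carries the isopropyl group and is double-bonded to C1. C1 is joined to the methylene carbon C8, and C8 is joined to C9, the carbonyl carbon of the ester group, whose single-bonded oxygen is O3.

What has to happen for carbon dioxide to leave? You need C9 to come away with both of its oxygens. C8-C9 breaks, C4-O3 breaks, and O3-C9 rises to a double bond. Now look at what remains, the chain of C8, C1, C2 and C4. C8-C1 rises to a double bond, C2-C4 rises to a double bond, and C1-C2 drops to a single bond. You are left with a conjugated diene, and all six changes belong to the same step.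

So where is the fork? It lies at the new double bond C2-C4, which keeps the methyl group on one end and the isopropyl group on the other, and which can come out with two geometries. One path is `CC(C)[C:2]1=[CH:1][CH2:8][C:9](=O)[O:3][C@H:4]1C>>CC(C)/[C:2]([CH:1]=[CH2:8])=[CH:4]\C.O=[C:9]=[O:3]`, giving the E-alkene `C=C/C(=C/C)C(C)C`. The other is `CC(C)[C:2]1=[CH:1][CH2:8][C:9](=O)[O:3][C@H:4]1C>>CC(C)/[C:2]([CH:1]=[CH2:8])=[CH:4]/C.O=[C:9]=[O:3]`, giving the Z-alkene `C=C/C(=C\C)C(C)C`. The same bonds change on both, from the same reactant, and only the name of the alkene tells them apart.

What would you say from the structures alone? The forecaster pictured the four carbons C8, C1, C2 and C4 as a diene held cis at the transition state. The forecaster reasoned that the methyl on C4 could point outward or inward there. Inward, the methyl would be pressed against the hydrogens on C8 and the departing carbon dioxide, and that geometry would unfold into the Z-alkene. Outward, the methyl would end up beside the isopropyl group in the E-alkene. The forecaster judged that contact to be the milder of the two. The forecaster expected that the E-alkene path would have the lower barrier, and that the methyl-isopropyl contact would offset part of the gap.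

What follows is electronic energy at ωB97M-V/def2-TZVP on geometries from B3LYP-D3(BJ)/def2-SVP in the gas phase wherever nothing else is named, with each barrier counted from the reactant at its lowest located minimum. On the ordering of the two paths, the blind forecast that the E-alkene path would have the lower barrier holds: the barrier in electronic energy above the reactant at its lowest located minimum at ωB97M-V/def2-TZVP//B3LYP-D3(BJ)/def2-SVP in the gas phase on the Z-alkene path, 50.6 kcal/mol, is higher than that on the E-alkene path, 43.0 kcal/mol. As for the size of the separation, the blind forecast of 3.0 kcal/mol for the gap by which the E-alkene path would lie below the other, both barriers taken in electronic energy above the reactant at its lowest located minimum at ωB97M-V/def2-TZVP//B3LYP-D3(BJ)/def2-SVP in the gas phase, came out 4.6 kcal/mol too small.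

Stated for the pair on its own terms, the barrier in electronic energy above the reactant at its lowest located minimum at ωB97M-V/def2-TZVP//B3LYP-D3(BJ)/def2-SVP in the gas phase of the E-alkene path lies 7.6 kcal/mol below that of the Z-alkene path. The E-alkene path is favoured over the Z-alkene path, of the paths computed.

What do you find at the two saddle points? Charges are IAO charges and bond orders are Wiberg bond orders in the IAO basis, at B3LYP-D3(BJ)/def2-SVP. Where on the path do they stand? The transition state is central in both paths. And which breaking bond has moved further? At the E-alkene transition state, C8-C9 is less advanced than C4-O3, and C4-O3 is further along than C8-C9 at the Z-alkene transition state. Set side by side, the two paths are about the same in the mean share of their change in bond order that the two breaking bonds have made, the charge on C8, the charge on C4, the charge on O3, the charge on C9 and the synchronicity, all at the transition state.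

What about the overall energy of the step? The reaction energy in electronic energy between the separate, relaxed molecules of the two sides at ωB97M-V/def2-TZVP//B3LYP-D3(BJ)/def2-SVP in the gas phase on the E-alkene path, 8.1 kcal/mol, is higher than that on the Z-alkene path, 6.5 kcal/mol.

And the barriers from the geometry optimisation's own level? The barrier in electronic energy above the reactant at its lowest located minimum at B3LYP-D3(BJ)/def2-SVP in the gas phase on the E-alkene path, 36.9 kcal/mol, is lower than that on the Z-alkene path, 43.7 kcal/mol.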